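`C[C:8]1(C)[C:3](=O)[O:6][C@@H:7]1C=O>>C[C:8](C)=[CH:7]C=O.O=[C:3]=[O:6]`

`C[C:8]1(C)[C:3](=O)[O:6][C@@H:7]1c1ccoc1>>C[C:8](C)=[CH:7]c1ccoc1.O=[C:3]=[O:6]`

Taken from left to right as drawn, the one reaction is a loss of carbon dioxide from a beta-lactone ([2+2] cycloreversion to an alkene) and so is the other.

The formyl member and the 3-furyl member share one reacting core and one set of bond changes. Each left-hand side is a single molecule built on a four-membered lactone ring. That ring runs from C8, which carries two methyl groups, through the carbonyl carbon C3 to O6, on to C7 and back to C8. Each right-hand side is two separate molecules: carbon dioxide, made up of C3, O6 and the carbonyl oxygen of C3, and an alkene whose double bond joins C8 to C7. Two bonds of the ring break, C8-C3 and C7-O6. The two remaining ring bonds change as well: C8-C7 rises to a double bond, and O6-C3 rises to a double bond. The one group changed from member to member stands on C7: a formyl group in the formyl member, a 3-furyl group in the 3-furyl member. On the left-hand side this group is bonded directly to C7, a ring atom whose bonds change. On the right-hand side it is bonded to that same atom, now a carbon of the alkene double bond.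

In the solvent model no structure is relaxed again: reactants and products stand as optimised in the gas phase; for both members the reaction energy is taken between the separate, relaxed molecules of the two sides, right-hand side less left-hand side; reaction energies are ranked with their signs, the more negative being the lower, and not ranked at 1.0 kcal/mol or less apart; the reaction energies compared are electronic ones, from the single level B3LYP-D3(BJ)/def2-SVP. The reaction energies in the gas phase are -17.2 kcal/mol (the formyl member) and -11.6 kcal/mol (the 3-furyl member); the formyl member's reaction energy is the lower of the two, by 5.6 kcal/mol. In a conductor-like polarizable continuum model of acetonitrile the reaction energy of the formyl member is -15.2 kcal/mol and that of the 3-furyl member -9.3 kcal/mol: a difference of 5.9 kcal/mol, and the formyl member lies lower. Subtracting the formyl member's reaction energy from the 3-furyl member's gives the energy of a formal exchange: the 3-furyl member's reaction forwards, the formyl member's backwards. The step from the gas phase to the conductor-like model of acetonitrile changes the reaction energy of the formyl member by +2.0 kcal/mol and that of the 3-furyl member by +2.3 kcal/mol; the difference reads +5.6 kcal/mol in the gas phase and +5.9 kcal/mol in the conductor-like model of acetonitrile and so changes by 0.3 kcal/mol. Within the class (196 counted pairs from 106 reactions), one reaction energy shifts by 2.7 kcal/mol and a pair's difference by 0.6 kcal/mol (median sizes); in eight pairs out of ten the difference changes by 1.0 kcal/mol at most; for the 140 pairs that can be ranked in the gas phase, the ranking in the conductor-like model of acetonitrile is the same in 120, reversed in none and too close to call in 20; this pair is part of that count. For a pair of the class that was not counted, take the difference as it stands in the gas phase and use that value in the conductor-like model of acetonitrile: eight pairs out of ten stay within 1.0 kcal/mol; of the 140 ranked pairs the ranking survives in 120; one reaction energy alone shifts by 2.7 kcal/mol in the median, at least double the 0.6 kcal/mol of a difference; agreement between the two settings is counted; the accuracy of the continuum model is a separate matter. The rule, applied to this pair, misses by 0.3 kcal/mol, within the 1.0 kcal/mol allowed; in the gas phase as in the conductor-like model of acetonitrile, the lower reaction energy belongs to the formyl member.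

How often such an estimate holds was counted on some computed cases of the class; for further cases it may hold less often.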